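In `C[C:7]1=[CH:3][CH:6]=[C:4](C(F)(F)F)[CH2:1][CH2:8]1.C[C:10]#[C:5]C>>C[c:7]1[cH:3][cH:6][c:4](C(F)(F)F)[cH:1][cH:8]1.C/[CH:10]=[CH:5]\C`, two neighbouring ring carbons carry the hydrogens that move, and each has a substituted neighbour: C1 sits next to C4, which bears the trifluoromethyl group, and C8 sits next to C7, which bears a methyl group. The step drawn here, read from left to right, is a transfer of two hydrogens from a cyclohexadiene to an alkyne, drawn as one step. The cyclohexadiene is a six-membered ring, running C7, C3, C6, C4, C1, C8 round the ring. It has two ring double bonds, C7-C3 and C6-C4, linked by the single bond C3-C6. C1 and C8 are methylene carbons joined by the single bond C1-C8; C1 carries H1 beside a second hydrogen, and C8 carries H8 beside a second hydrogen. The other molecule is a four-carbon alkyne, with the triple bond C10-C5 and a methyl group on each of C10 and C5. Two bonds break, H1-C1 and C8-H8, and two form, H1-C10 and H8-C5, in the same step. In the six-membered ring, C1-C8, C1-C4, C8-C7 and C3-C6 gain double-bond character, while C7-C3 and C6-C4, drawn double in the reactant, become bonds of a benzene ring. C10-C5 changes from a triple to a double bond. That new alkene has the former H1 on C10 and the former H8 on C5, with its two methyl groups cis as drawn. On geometries from B3LYP-D3(BJ)/def2-SVP throughout: electronic energies in the gas phase, with barriers from the separated molecules. The barrier of this step: 24.5 kcal/mol at B3LYP-D3(BJ)/def2-SVP; 29.3 kcal/mol at B3LYP-D3(BJ)/def2-TZVP; the move, +4.8 kcal/mol. Its class, 46 steps computed alike, has a median of +3.8 kcal/mol for that change, with eight of ten from +3.4 kcal/mol to +4.2 kcal/mol: this step lies over the upper end of that span. What to allow for on a next step of this class computed alike: 0.4 kcal/mol around the barrier at B3LYP-D3(BJ)/def2-SVP with the class's median added, as in eight of ten or more of these steps. Two distances for this step: 4.8 kcal/mol between its barriers at B3LYP-D3(BJ)/def2-SVP and at B3LYP-D3(BJ)/def2-TZVP as they stand, 1.0 kcal/mol once the median is added (28.3 kcal/mol): the latter is outside the allowance. This step is itself among the 46 steps counted.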